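Study notes on one step: `c1c(cc(O)c(c1[N+](=O)[O-])O)/C=C(\C#N)C(N[c:7]1c(cc[cH:5][cH:4]1)Cl)=O.[CH3:1]>>C(#N)/C(=C\c1cc([N+]([O-])=O)c(O)c(O)c1)C(=O)N[C:7]1[C@@H:4]([CH3:1])[CH:5]=CC=C1Cl`.

The forecaster thought at once of the ring: addition at C4 should cost it its aromatic character and leave a ring radical with the spin spread over several carbons. In kind, the step is an addition of a small carbon radical to a carbon of a six-membered aromatic ring. The forecaster reasoned that spin would land on C7, the carbon bearing the amide nitrogen. It reasoned that the nitrogen lone pair should stabilise that radical, though the carbonyl group would tie the lone pair up in part. The chlorine should add a slight stabilisation too. The forecaster judged polar effects to be small since the methyl radical was nearly neutral. It expected the step to be only slightly easier than addition to plain benzene. The loss of aromatic character should set the electronic part of the barrier, and the substituents would trim that part only slightly. The forecaster reasoned that joining two separated species into one should carry a heavy cost in translational and rotational entropy, and that zero-point changes would add to it. It assumed the large flexible substrate would change this very little. The forecaster concluded that these parts would make up the free-energy barrier. For the forming bond the forecaster reasoned that an exothermic step should have an early transition state, so the C4-C1 separation would stay long.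

Now the calculation: gas-phase free energy (1 atm, 298 K, low modes treated after Grimme) is meant, measured from the separate molecules. A neural network potential named OrbMol v2 yielded the structures and energies.

How high is the step? The computation yields a barrier that comes to 18.7 kcal/mol. The blind guess of 17.0 kcal/mol for the barrier lies 1.7 kcal/mol under the calculated value. For the two sides of the step, the figure is a reaction energy that comes to -3.9 kcal/mol between the separate, relaxed molecules of both sides. The barrier rests on one starting conformer.

On to the geometry, and the two ring bonds at C4, which are C7-C4 and C4-C5. The reactant has C7-C4 of length 1.39 Å at the path's start and C4-C5 at 1.39 Å at the reactant end. The transition state shows C7-C4 at 1.42 Å in the transition structure and C4-C5 at 1.41 Å at the transition state. The product carries a C7-C4 separation of 1.51 Å at the path's product end and C4-C5 at 1.50 Å at the path's end.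

Then the bond that forms, C4-C1. The product has C4-C1 of length 1.55 Å in the path's last minimum. The computed saddle point has C4-C1 at 2.19 Å in the transition state. The guess of 2.29 Å for C4-C1 is 0.10 Å longer than the calculated value. The potential mimics ωB97M-V with def2-TZVPD. To agree with DFT on similar steps, the energy of the separated reactants was raised by four tenths of a kcal/mol.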